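`FC(F)(F)C/[C:3](=[O+:1]/[O-:7])[CH2:2]C(F)(F)F`

I start with what is drawn. C3 is the carbon of a carbonyl oxide. It is double-bonded to O1, which bears the positive charge, and O1 carries O7, which bears the negative charge. C3 holds no hydrogen. Its two carbon neighbours look alike: each is a methylene carrying a trifluoromethyl group. One of them is C2, and C2 holds H2. So a trifluoromethyl group sits right on the carbon that gives up the hydrogen.

Here is the reaction as drawn: `FC(F)(F)C/[C:3](=[O+:1]/[O-:7])[CH2:2]C(F)(F)F>>FC(F)(F)C/[C:3]([O:1][OH:7])=[CH:2]\C(F)(F)F`.

As drawn, from left to right, this step is a 1,4-shift of a hydrogen from the syn alkyl group of a carbonyl oxide to its end oxygen.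

I read the changes off the two sides. H2-O7 forms and H2-C2 breaks. C2-C3 rises to a double bond, and C3-O1 drops to a single bond.

How hard should this be? I turn to the forecaster's reasoning before any number. The forecaster reasoned that the end oxygen would be strongly basic. It thought that the alpha hydrogen would be activated. The trifluoromethyl group on C2 should make H2 somewhat more acidic. That group should also destabilize positive character developing at C2. The forecaster judged that these effects would roughly cancel. It expected a barrier close to that of a simple dialkyl carbonyl oxide, perhaps slightly lower.

The forecaster argued that a weak, charge-separated carbon-oxygen pi system would be exchanged for a carbon-carbon double bond and a normal bond between oxygen and hydrogen. The trifluoromethyl group on C2 should slightly reduce the stability of the alkene. The forecaster still expected the overall balance to be downhill.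

Now I need energies. What follows is electronic energy at ωB97M-V/def2-TZVP on geometries from B3LYP-D3(BJ)/def2-SVP in the gas phase wherever nothing else is named, with each barrier counted from the reactant at its lowest located minimum.

I take the barrier first. The calculation finds a barrier of 13.2 kcal/mol in electronic energy above the reactant at its lowest located minimum at ωB97M-V/def2-TZVP//B3LYP-D3(BJ)/def2-SVP in the gas phase.

The blind forecast of 17.0 kcal/mol for the barrier in electronic energy above the reactant at its lowest located minimum at ωB97M-V/def2-TZVP//B3LYP-D3(BJ)/def2-SVP in the gas phase lies 3.8 kcal/mol over the calculated value.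

Where does the count begin? I have used the reactant's lowest minimum so far. The minimum at the reactant end of the path is a starting point of its own. Counted from there, the saddle point stands at a barrier of 13.1 kcal/mol in electronic energy above the minimum at the reactant end of the path at ωB97M-V/def2-TZVP//B3LYP-D3(BJ)/def2-SVP in the gas phase.

Next I keep the geometries and change the level. With the saddle point and the minima on both sides kept as optimised at B3LYP-D3(BJ)/def2-SVP, the barrier in electronic energy above the reactant at its lowest located minimum in the gas phase comes to 13.9 kcal/mol at B3LYP-D3(BJ)/def2-SVP, 16.3 kcal/mol at B3LYP/6-31G(d), 16.5 kcal/mol at B3LYP-D3(BJ)/6-31G(d), 14.7 kcal/mol at ωB97X-D/def2-TZVP and 13.2 kcal/mol at ωB97M-V/def2-TZVP.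

I take the shifts one at a time. Set against B3LYP-D3(BJ)/def2-SVP, B3LYP/6-31G(d)//B3LYP-D3(BJ)/def2-SVP raises the barrier, counted from the reactant at its lowest located minimum, by 2.4 kcal/mol, both in electronic energy in the gas phase. I add the second: set against B3LYP-D3(BJ)/def2-SVP, B3LYP-D3(BJ)/6-31G(d)//B3LYP-D3(BJ)/def2-SVP raises the barrier, counted from the reactant at its lowest located minimum, by 2.6 kcal/mol, both in electronic energy in the gas phase. Then comes the third: set against B3LYP-D3(BJ)/def2-SVP, ωB97X-D/def2-TZVP//B3LYP-D3(BJ)/def2-SVP moves the barrier, counted from the reactant at its lowest located minimum, by 0.8 kcal/mol, which counts as about the same, both in electronic energy in the gas phase.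

Where does the step lead? I go to the product side. The path closes with a reaction energy of -23.0 kcal/mol in electronic energy between the minima at the two ends of the path at ωB97M-V/def2-TZVP//B3LYP-D3(BJ)/def2-SVP in the gas phase. The separate molecules give a reaction energy of -23.0 kcal/mol in electronic energy between the separate, relaxed molecules of the two sides at ωB97M-V/def2-TZVP//B3LYP-D3(BJ)/def2-SVP in the gas phase. The same two ends also give a reaction energy of -19.4 kcal/mol in electronic energy between the minima at the two ends of the path at B3LYP-D3(BJ)/def2-SVP in the gas phase.

The blind forecast of -20.0 kcal/mol for the reaction energy in electronic energy between the separate, relaxed molecules of the two sides at ωB97M-V/def2-TZVP//B3LYP-D3(BJ)/def2-SVP in the gas phase lies 3.0 kcal/mol over the calculated value.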